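The bonds that have to go in `C[C:5]1=[C:7](C(=O)C(F)(F)F)[C@@H:9]2CC[C@H:3]1[C:1]2=[O:8]>>C[C:5]1=[CH:3]CC[CH:9]=[C:7]1C(=O)C(F)(F)F.[C-:1]#[O+:8]` are C9-C1 and C3-C1, and no pair of atoms that starts apart has to be joined. As drawn, from left to right, this step is a cheletropic loss of carbon monoxide from a cyclic ketone to a diene.

The reactant is a bicyclic ketone. Its six-membered carbocycle holds one ring double bond and two ring methylene groups, and a single carbonyl carbon bridges that ring across two opposite positions. The bridging carbon is C1, with O8 as its oxygen, and the two bridgehead carbons that it joins are C3 and C9. Each bridgehead bears one hydrogen and is attached to one of the ring methylene groups. On the other side of the ring, C3 is attached to C5 and C9 is attached to C7, and C5 and C7 share the double bond of the reactant.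

The substituents stand on that double bond. C5 carries a methyl group. C7 carries an acyl group, a carbonyl whose carbon holds a trifluoromethyl group. Neither group sits on C1, C3 or C9, but each stands next to a bridgehead: the methyl-bearing carbon is the neighbour of C3, and the acyl-bearing carbon is the neighbour of C9. The two bonds that break therefore start from bridgehead carbons with different neighbours.

C9-C1 breaks and C3-C1 breaks, and these two losses release C1 and O8 as a separate molecule, carbon monoxide. Four further bonds change their order. C1-O8 rises to a triple bond. C9-C7 rises to a double bond. C5-C3 rises to a double bond. C7-C5 drops to a single bond.

One molecule thus gives two. The organic product keeps the six-membered ring and now holds a diene, with C3 and C9 as its ends and C5 and C7 as its inner carbons. The methyl group stays on C5, the acyl group stays on C7, and C3 and C9 each keep one hydrogen. The two ring methylene groups stand between C3 and C9 in both the reactant and the product.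

At B3LYP-D3(BJ)/def2-SVP in the gas phase: electronic energies, counted from the minimum at the reactant end of the path; a bond's progress is the share made of its change in Wiberg bond order between the path's two ends. The barrier comes to 35.6 kcal/mol, the reaction energy to +11.6 kcal/mol. At the saddle point C9-C1 measures 1.96 Å (bond order 0.47) and C3-C1 measures 2.35 Å (bond order 0.25). On the mean the two breaking bonds have come 61% of their way at the saddle point; the 333 steps of its class computed alike show a median of 58%, eight of ten between 56% and 60%: this step lies at the upper edge of that span. Up to a reaction energy of +28.4 kcal/mol, their median, these steps make up the less uphill half, with saddle points at a median of 57%; the other half at 58%: in this class the two halves do not part clearly; this step is of the less uphill half. Taken class by class, 87 classes computed alike: the classes' saddle points lie at a median of 27% in the third with the most downhill median reaction energies (-107.9 kcal/mol to -31.5 kcal/mol), 39% in the middle third, 51% in the third at the uphill end (-9.5 kcal/mol to +39.7 kcal/mol); this step's class, at +28.4 kcal/mol, belongs to the last third; for related steps textbooks know this direction, the more downhill the earlier the saddle point, as the Hammond postulate.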